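What barrier does the step `CC(C)[N@H+:5]([C@@H]1C[C@@H]2C[C@H]([C@H]1C)C2(C)C)[C@:7](Oc1ccccc1)(OC(C)(C)C)[O-:2].[c:3]1(cccc[nH:10]1)=[O:11]>>C1(C)(C)[C@H]2[C@@H](C)[C@H]([N:5](C(C)C)[C@@:7](OC(C)(C)C)(Oc3ccccc3)[OH:2])C[C@@H]1C2.c1cc[n:10][c:3]([OH:11])c1` have, and how long are the two bonds to H10 at its transition state?

The forecaster reasoned at first sight that the separated charges of the substrate would be very poorly stabilised in the gas phase. It reasoned that the alkoxide oxygen O2 would be strongly basic and that the ammonium nitrogen N5 would be strongly acidic. It reasoned that the phenoxy and tert-butoxy groups would temper this basicity somewhat. The forecaster expected the pyridone to act as a bridge between O2 and N5. It thought that neutralising the two charges would release a lot of energy. It pictured H10 pulled toward O2 in the reactants. The forecaster expected the barrier to be chiefly the cost of compressing the contacts between the partners and reorganising the pyridone. It reasoned that the strongly basic O2 should have the stronger pull on H10. The forecaster expected H10 to stand beyond its midpoint at the transition state. It expected N10-H10 to be substantially stretched there. It expected O2-H10 to be slightly shorter than N10-H10.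

The structures as drawn are these. C7 carries O2, N5, a phenoxy group and a tert-butoxy group. N5 carries H5, an isopropyl group and a bicyclic carbon skeleton, and it bears the positive charge, while O2 bears the negative charge. In the pyridone, N10 carries H10 and is bonded to C3, which carries O11. Two bonds form, O2-H10 and H5-O11, and two break, N5-H5 and N10-H10. In the products O2 carries the former H10, O11 carries the former H5, N5 is uncharged, and N10 has no hydrogen.

The change drawn is a proton relay by way of 2-pyridone which converts a zwitterionic tetrahedral adduct into the neutral one.

Both energies and geometries come from OrbMol v2, which is a neural network potential. Numbers mean gas-phase electronic energy, counted from the path's first minimum; at the reactant end the molecules lie together as a single complex.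

How high is the step? The calculation yields a 10.4 kcal/mol barrier. The blind forecast of 3.0 kcal/mol for the barrier lay 7.4 kcal/mol too low. Just one starting conformer and arrangement of the partners was followed.

What does the geometry around H5 look like? The bond of H5 to N5 appears with an N5-H5 length of 1.03 Å at the reactant end and N5-H5 measuring 1.26 Å in the transition state. Its new partner O11 appears with H5-O11 at 1.27 Å at the saddle point and H5-O11 measuring 0.99 Å in the path's last minimum.

How far has each bond changed at the saddle point? Wiberg bond orders stem from GFN2-xTB. The two bonds around H5 have a bond order of 0.47 for N5-H5 at the saddle and a bond order of 0.40 for H5-O11. Three bonds between heavy atoms belong to the same picture, with a bond order of 1.06 for C7-O2, a bond order of 0.89 for N5-C7 and a bond order of 1.27 for O11-C3. For the two bonds around H10 the same scheme has a bond order of 0.16 for N10-H10 and a bond order of 0.69 for O2-H10.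

That leaves the two lengths around H10. The pyridone holds H10 through N10, and the optimised structures have N10-H10 at 1.04 Å at the start of the path and N10-H10 measuring 1.58 Å at the saddle point. The guess of 1.30 Å for N10-H10 came out 0.28 Å too short. The substrate takes up H10 on O2, and here the computed structures have O2-H10 measuring 0.99 Å at the product end and O2-H10 measuring 1.03 Å at the saddle. The guess of 1.18 Å for O2-H10 lay 0.15 Å too long. The potential approximates ωB97M-V with def2-TZVPD. A correction fitted to DFT on related steps lowered the energy of the saddle point by three tenths of a kcal/mol. Zero-point energy is not part of the electronic energies, while a hydrogen moves in this step.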